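A: The step as drawn is `[n:7]1cnc(c2c1n(Cc1ccccc1)cc2)OC1CCNCC1.[Br:5][CH2:1]C=C>>C(=C)[CH2:1][n+:7]1cnc(OC2CCNCC2)c2ccn(Cc3ccccc3)c12.[Br-:5]`. In the substrate, N7 belongs to a six-membered ring, and it has two ring neighbours: a carbon bearing hydrogen and a fusion carbon. That fusion carbon carries the nitrogen with the benzyl group. The oxygen substituent, with its saturated six-membered amine ring, stands on another carbon of the six-membered ring, and that carbon is bonded to neither N7 nor its two neighbours' benzyl-bearing nitrogen.

B: The substrate holds four nitrogens. Which one is marked?

A: N7 alone. The others are the second nitrogen of its ring, the nitrogen with the benzyl group and the amine nitrogen.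

B: And on the allyl bromide?

A: C1 carries two hydrogens, Br5 and a vinyl group.

B: Which bonds change?

A: N7-C1 forms and C1-Br5 breaks. In the product, N7 bears a formal positive charge and bromide stands as a separate anion.

A: The step is an SN2 attack on an alkyl halide by a pyridine-type nitrogen.

B: How long are those two bonds at the transition state?

A: OrbMol v2 (a neural network potential) provided both geometries and energies. Gas-phase electronic energy is meant, measured from the isolated molecules, save where noted. The two bonds measure 1.93 Å for N7-C1 and 2.58 Å for C1-Br5 in the transition structure.

B: What do the neighbouring structures give for comparison?

A: The outer structures carry a C1-Br5 distance of 1.96 Å at the reactant end of the path and an N7-C1 distance of 1.48 Å at the product end of the path.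

B: How are the three reacting atoms arranged at the transition state?

A: They form an angle N7-C1-Br5 of 168° in the transition structure.

B: What are the bond orders of the two changing bonds?

A: GFN2-xTB provided both the charges and the Wiberg bond orders. The calculation yields an N7-C1 bond order of 0.38 at the saddle and a C1-Br5 bond order of 0.43.

B: Which partner gives electrons?

A: The substrate has given up charge at the saddle point, and the allyl bromide has taken up charge at the saddle point.

B: How high is the step?

A: The computed step has a barrier of 27.6 kcal/mol. The path was traced from a single initial conformer. The potential imitates ωB97M-V with def2-TZVPD.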